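`CC(C)[C:6](C(C)C)=[C:7]=O.C[C:1]#[CH:3]`

Two isopropyl groups sit on C6 of the ketene `CC(C)[C:6](C(C)C)=[C:7]=O`, and C7 next to it carries the oxygen; the alkyne `C[C:1]#[CH:3]` has a methyl group on C1 and one hydrogen on C3. The product drawn from them is `CC(C)[C:6]1(C(C)C)[C:7](=O)[CH:3]=[C:1]1C`. The step drawn here, read from left to right, is a [2+2] cycloaddition of a ketene with an alkyne to a cyclobutenone.

In the ketene, C7 has two double bonds, one to C6 and one to oxygen, and no further substituent. C6 bears no hydrogen. C1 and C3 share a triple bond, and the step joins the two molecules at both ends of it. C6-C1 forms and links the two carbons that carry alkyl groups. C7-C3 forms and links the carbonyl carbon to the alkyne end with the hydrogen. C6-C7 drops to a single bond. C3-C1 drops from a triple to a double bond. The new ring has four carbons, in the order C6, C7, C3, C1. In the product, C6 has four carbon neighbours, and C1 stands between it and C3 as the alkene carbon with the methyl group.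

One level serves throughout, B3LYP-D3(BJ)/def2-SVP, and the energies are electronic; barriers are heights above the separated molecules; every structure stays as optimised in the gas phase; a solvent model changes the energy alone. This step's barrier stands at 21.4 kcal/mol in the gas phase and at 18.6 kcal/mol in a conductor-like polarizable continuum model of acetonitrile, a shift of -2.8 kcal/mol with the change of medium. In the class as counted, 80 steps, the barrier shifts by a median of -1.7 kcal/mol, in eight of ten steps by -3.2 kcal/mol to -0.4 kcal/mol; this step is one of the counted; it lies within that span. As for a further step of this class, the class's rule gives that step's barrier in the conductor-like model of acetonitrile as the one in the gas phase less 1.7 kcal/mol, plus or minus 1.5 kcal/mol, the farthest that the span runs from its median; no error of a continuum model is in that margin, only the spread of the shift; with 1.5 kcal/mol of margin on 1.7 kcal/mol, eight cases of ten share the sign of the shift, while its size runs from -3.2 kcal/mol to -0.4 kcal/mol. Worked through for this step, 21.4 kcal/mol less 1.7 kcal/mol equals 19.7 kcal/mol, while the conductor-like model of acetonitrile gives 18.6 kcal/mol, so that 1.1 kcal/mol lies between the two, inside the margin; had nothing been taken off, 2.8 kcal/mol would lie between the two. This step's gas-phase barrier is better taken from ωB97M-V/def2-TZVP, which on the same geometries gives 30.2 kcal/mol.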